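`C[C@@:10]12[N:3]=[N:2][C@@H:8]([N:9]=[N:1]1)[C:11](C)=[C:6]2C(F)(F)F>>C[c:10]1[n:3][n:2][cH:8][c:11](C)[c:6]1C(F)(F)F.[N:9]#[N:1]`

`CC[C:6]1=[C:11](C)[C@H:8]2[N:2]=[N:3][C@:10]1(C)[N:1]=[N:9]2>>CC[c:6]1[c:10](C)[n:3][n:2][cH:8][c:11]1C.[N:9]#[N:1]`

The pair shown is made of two reactions of a single class: from left to right as drawn, a retro-Diels-Alder loss of dinitrogen from the bicyclic adduct of an azine and an alkyne each time.

Same in both the trifluoromethyl member and the ethyl member: the left-hand side is one bicyclic molecule, with bridgeheads C10, carrying a methyl group, and C8, carrying a hydrogen. Three two-atom bridges link them: N2-N3, N1-N9 and C6-C11, each drawn double. The right-hand side is two molecules: a six-membered ring and dinitrogen. Ring atoms: C10, N3, N2, C8, C11, C6. Dinitrogen: N1 and N9. Gone in both reactions: C10-N1 breaks and N9-C8 breaks. N1-N9 rises to a triple bond. C10-N3, C10-C6, C8-N2 and C8-C11, drawn single on the left, gain double-bond character in the ring. N2-N3 drops to a single bond.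

The changed group is the one on C6: trifluoromethyl in the trifluoromethyl member, ethyl in the ethyl member. Left side: it sits on C6 of the carbon bridge, an end of C10-C6 and next to C10, which loses its bond to N1. C8, the other atom losing a bond, is reached from C6 through C11. Right side: it sits on C6 of the ring, between C10 and C11.

Both reaction energies are defined alike: the difference between the separate, relaxed molecules of the two sides, with the left-hand side subtracted; which member has the lower, that is the more negative, reaction energy is said only for differences above 1.0 kcal/mol; only the medium changes; the reaction energies stay electronic and at B3LYP-D3(BJ)/def2-SVP; the structures of reactants and products were optimised once, in the gas phase, and both media use them.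

In the gas phase the trifluoromethyl member shows a reaction energy of -56.7 kcal/mol, the ethyl member one of -59.0 kcal/mol: a difference of 2.3 kcal/mol, and the ethyl member lies lower.

In a conductor-like polarizable continuum model of acetonitrile the reaction energy of the trifluoromethyl member is -57.8 kcal/mol and that of the ethyl member -61.0 kcal/mol: the ethyl member is lower in reaction energy by 3.2 kcal/mol.

The difference, the ethyl member's reaction energy less the trifluoromethyl member's, is itself a reaction energy: that of a formal exchange, the ethyl member's reaction run forwards and the trifluoromethyl member's run backwards.

As the medium changes, the trifluoromethyl member's reaction energy shifts by -1.1 kcal/mol, the ethyl member's by -2.0 kcal/mol; that takes the difference from -2.3 kcal/mol to -3.2 kcal/mol: a change of 0.9 kcal/mol.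

For 48 pairs from 35 reactions of the class, signs aside, the median is 1.8 kcal/mol for a reaction energy's shift and 0.2 kcal/mol for a difference's change, and 0.5 kcal/mol bounds the change in eight pairs out of ten; a lower member can be named in the gas phase in 26 pairs: in the conductor-like model of acetonitrile the same member is lower in 25, the other in none, and the call is too close in 1; that count includes this pair.

For a pair of the class that was not counted, take the difference as it stands in the gas phase and use that value in the conductor-like model of acetonitrile: eight pairs out of ten stay within 0.5 kcal/mol; in 25 of the 26 ranked pairs the lower member stays the same; the 0.2 kcal/mol of a difference compares with 1.8 kcal/mol for a reaction energy on its own: at least double; agreement between the two settings is counted; the accuracy of the continuum model is a separate matter.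

This pair: a change of 0.9 kcal/mol in the difference, outside the 0.5 kcal/mol that covers eight pairs in ten; in the gas phase as in the conductor-like model of acetonitrile, the lower reaction energy belongs to the ethyl member.

How often such an estimate holds was counted on some computed cases of the class; for further cases it may hold less often.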